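At the reactant end of the path stand two molecules. Written with labels on the reacting atoms, the step is `[CH:8]#[N+:5][NH-:1].C/[CH:9]=[CH:6]\C1OCCO1>>C[C@H:9]1[NH:1][N:5]=[CH:8][C@H:6]1C1OCCO1`.

As drawn, from left to right, this step is a 1,3-dipolar cycloaddition of a nitrile imine to an alkene.

One partner is a chain of three heavy atoms. C8 carries a hydrogen and is drawn with a triple bond to N5, which bears the positive charge. N5 is joined to N1, which bears the negative charge and a hydrogen of its own. The other partner has a double bond between C9 and C6. A methyl group stands on C9. On C6 stands a five-membered ring with two oxygen atoms, attached through the ring carbon that lies between them.

Reading across the arrow, two bonds form, C8-C6 and N1-C9. The product holds a new five-membered ring made of C8, N5, N1, C9 and C6, and no atom in it has a formal charge. C6-C9 drops to a single bond. C8-N5 is drawn triple on the left and double on the right. Each of C9 and C6 is a stereocentre in the product, and each keeps its substituent.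

For all that comes now, energies are given in electronic energy at B3LYP-D3(BJ)/def2-SVP in the gas phase and a barrier is counted from the complex of the two partners, unless something else is named. Bond orders are Wiberg bond orders in the IAO basis.

Where on the path does the transition state lie? The transition state comes at 33% of the stretch of the path in which the bonds change. The atoms to look at there are C8 with C6 and N1 with C9. Once 33% of the stretch of the path in which the bonds change lies behind, the electronic energy at B3LYP-D3(BJ)/def2-SVP in the gas phase has come to 11.7 kcal/mol above the complex of the two partners; C8-C6 measures 2.32 Å (bond order 0.24), N1-C9 measures 2.44 Å (0.21).

How high is the climb to that point? The transition state carries a barrier that comes to 11.7 kcal/mol above the complex of the two partners, in electronic energy at B3LYP-D3(BJ)/def2-SVP in the gas phase. Beside it stands a barrier that comes to 12.2 kcal/mol above the complex of the two partners, in electronic energy at ωB97M-V/def2-TZVP//B3LYP-D3(BJ)/def2-SVP in the gas phase.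

How far have the bond changes come at the transition state? Judged by how far the bond changes have come at the transition state, 23% on average (under 40% early, over 60% late), the transition state is early; the per cent of the stretch says where it lies on the way, which is another measure. The path has a single stage.

What do C8-C6 and N1-C9 look like towards the close of the stretch? Once 97% of the stretch of the path in which the bonds change lies behind, the electronic energy at B3LYP-D3(BJ)/def2-SVP in the gas phase has come to 41.0 kcal/mol below the complex of the two partners; C8-C6 measures 1.58 Å (bond order 0.95), N1-C9 measures 1.71 Å (0.88).

The point at 97% of that stretch is not the path's end: its energy stands 15.6 kcal/mol above the minimum at the product end of the path. The step comes with a -56.6 kcal/mol reaction energy between the minima at the two ends of the path, in electronic energy at B3LYP-D3(BJ)/def2-SVP in the gas phase.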